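How high is the barrier when these two ketenes join into a four-membered ring, and how much does that barrier depend on the way it is computed?

In `O=[C:1]=[CH:8]F.O=[C:4]=[CH:3]C(F)(F)F>>O=[C:1]1[C@@H:8](F)[C:4](=O)[C@@H:3]1C(F)(F)F`, a fluorine atom sits on C8 and a trifluoromethyl group sits on C3, and each of these two carbons carries one hydrogen as well. As drawn, from left to right, this step is a [2+2] cycloaddition of two ketenes to a cyclobutane-1,3-dione.

The trifluoromethyl group carries three fluorine atoms on one carbon, and that carbon is bonded to C3 and takes no part in any bond change. The other two reacting atoms, C1 and C4, are the carbonyl carbons of the two molecules. Each has a double bond to its oxygen and a double bond to a neighbouring carbon: C1 to C8 in one ketene, C4 to C3 in the other. Neither C1 nor C4 carries a hydrogen or a substituent.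

Two bonds form between the two molecules. C8-C4 forms between the fluorine-bearing carbon of one ketene and the carbonyl carbon of the other. C1-C3 forms between the remaining carbonyl carbon and the carbon that bears the trifluoromethyl group. In the same step, C8-C1 drops to a single bond and C3-C4 drops to a single bond. The product is `O=[C:4]1[C@H:8](F)[C:1](=O)[C@H:3]1C(F)(F)F`, whose new four-membered ring runs C1, C8, C4, C3: C1 and C4 are now ring ketone carbons, C8 bears its fluorine atom and hydrogen, and C3 bears its trifluoromethyl group and hydrogen, with a defined configuration drawn at both.

Electronic energies in the gas phase, barriers from the separated molecules; both levels on geometries from B3LYP-D3(BJ)/def2-SVP. At B3LYP-D3(BJ)/def2-SVP this step's barrier is 13.3 kcal/mol, at ωB97M-V/def2-TZVP 16.5 kcal/mol: a move by +3.2 kcal/mol. Over 99 steps of the class, computed alike, that change has a median of +4.6 kcal/mol; its middle eight tenths run from +3.6 kcal/mol to +5.9 kcal/mol: this step lies under the lower end of that span. For a next step of this class computed alike: add the class's median to the barrier at B3LYP-D3(BJ)/def2-SVP and allow for 1.3 kcal/mol: in eight of ten or more of these steps the sum lay that near the barrier at ωB97M-V/def2-TZVP. This step's own sum, 17.9 kcal/mol, misses its barrier at ωB97M-V/def2-TZVP by 1.4 kcal/mol: more than the allowance; taken as it is, the barrier at B3LYP-D3(BJ)/def2-SVP misses that at ωB97M-V/def2-TZVP by 3.2 kcal/mol; this step is one of the 99 steps counted.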